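In the step drawn as `COC(OC)/[N:4]=[C:5](\C)[O:8][c:7]1ccccc1>>COC(OC)[N:4]([C:5](C)=[O:8])[c:7]1ccccc1`, a phenyl ring sits on O8 through its ring carbon C7, a methyl group sits on C5, and a dimethoxymethyl group sits on N4.

The step drawn here, read from left to right, is a Chapman rearrangement.

What kind of molecule is the reactant? The structure `COC(/[N:4]=[C:5](\C)[O:8][c:7]1ccccc1)OC` is an aryl imidate. C5 bears the methyl group, a double bond to N4 and a single bond to O8. Beyond that double bond, N4 has one single bond, to the carbon of the dimethoxymethyl group. That carbon holds two methoxy groups and one hydrogen. O8 links C5 to C7, and the other five carbons of the phenyl ring each bear a hydrogen.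

Which atoms react? There are four, and in the reactant they form a chain: N4, C5, O8, C7. N4 and C7 stand at its two ends. The methyl group, the dimethoxymethyl group and the other ring carbons keep all their bonds as drawn.

Which bonds change? One bond breaks, C7-O8, and one new bond forms, C7-N4, so the phenyl ring passes from oxygen to nitrogen. Two further bonds change their order: O8-C5 rises to a double bond, and C5-N4 drops to a single bond.

What is new in the product? The structure `COC(OC)[N:4]([C:5](C)=[O:8])[c:7]1ccccc1` is an amide. C5 is now a carbonyl carbon with O8 as its only oxygen, and O8 bears nothing else. N4 now bears three carbon groups: the phenyl ring, the acetyl group and the dimethoxymethyl group.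

Barriers from the reactant at its lowest located minimum, in electronic energy, in the gas phase, on geometries optimised at B3LYP-D3(BJ)/def2-SVP. 41.4 kcal/mol at B3LYP/def2-SVP, 40.9 kcal/mol at B3LYP-D3(BJ)/def2-SVP: this step's barrier moves by -0.5 kcal/mol between the two. That move has a median of -0.3 kcal/mol in its class (102 steps computed alike) and runs from -1.2 kcal/mol to +0.2 kcal/mol in eight of ten: this step lies inside that span. Between B3LYP/def2-SVP and B3LYP-D3(BJ)/def2-SVP the class's median move is small, -0.3 kcal/mol: on a next step of this class computed alike it is the allowance that counts: 0.9 kcal/mol around the barrier at B3LYP/def2-SVP with the median added, as in eight of ten or more of these steps. For this step too the sum came within the allowance: 41.1 kcal/mol, 0.2 kcal/mol from its barrier at B3LYP-D3(BJ)/def2-SVP.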